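Start with what the forecaster could see: the structures, the bonds that change, the level of theory, the medium and the question asked. It saw no number of the calculation, so no energy and no length. The step as drawn: `C/[N+:3]([CH2-:7])=[CH:4]/c1ccc([N+](=O)[O-])cc1.Cl[C:5]#[CH:2]>>C[N:3]1[CH2:7][C:5](Cl)=[CH:2][C@H:4]1c1ccc([N+](=O)[O-])cc1`. As drawn, from left to right, this step is a 1,3-dipolar cycloaddition of an azomethine ylide to an alkyne. Partner A is `[CH2-:7]/[N+:3](C)=[CH:4]\c1ccc([N+](=O)[O-])cc1`, which bears N3, C4 and C7, and partner B is `[CH:2]#[C:5]Cl`, which bears C2 and C5.

Reading the drawing first. In partner A the nitrogen N3 carries a methyl group and is bonded to two carbons. C7 is a bare methylene end with the formal negative charge, and C4 is doubly bonded to the positive N3 and bears the para-nitrophenyl ring. Partner B is a triple bond between two carbons, with chlorine on C5 and hydrogen on C2. Two bonds form: C4-C2 and C7-C5. The product is a five-membered ring holding one nitrogen. That ring keeps a double bond between C5 and C2, while the N3-C4 double bond drops to a single bond.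

The forecaster reasoned that the two carbon ends of partner A would differ strongly. C7 should be the more nucleophilic end, with nothing on it to get in the way. The aryl ring on C4 should draw negative charge away from that carbon and should stand in the way of partner B. It thought the chlorine on C5 would withdraw electrons inductively. It expected C7-C5 to be clearly the shorter forming bond at the transition state and C4-C2 the longer one. The forecaster judged that an azomethine ylide would be a high-energy, reactive dipole and expected a low barrier from that. It reasoned that the nitro group would push that barrier up slightly. The forecaster expected an early transition state, since a low barrier on a strongly downhill path should go with long forming bonds.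

Now to the calculation. Here the level is ωB97X-D/def2-TZVP//B3LYP-D3(BJ)/def2-SVP in the gas phase, energies are told in electronic energy and a barrier is measured from the separated molecules, save where something else is named. The orbitals come in next: partner A has the HOMO of partner A at -5.1 eV at B3LYP-D3(BJ)/def2-SVP and the LUMO of partner A at -2.3 eV at B3LYP-D3(BJ)/def2-SVP. Partner B has the HOMO of partner B at -7.5 eV at B3LYP-D3(BJ)/def2-SVP and the LUMO of partner B at 0.9 eV at B3LYP-D3(BJ)/def2-SVP. The gap from the HOMO of partner B to the LUMO of partner A at B3LYP-D3(BJ)/def2-SVP, 5.3 eV, is smaller than the gap from the HOMO of partner A to the LUMO of partner B at B3LYP-D3(BJ)/def2-SVP, 6.1 eV.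

Across the whole step the computed result is a -88.6 kcal/mol reaction energy between the separate, relaxed molecules of the two sides, in electronic energy at ωB97X-D/def2-TZVP//B3LYP-D3(BJ)/def2-SVP in the gas phase. The optimised saddle point has a single imaginary frequency of 349i cm-1. The climb to it comes out as a 4.4 kcal/mol barrier above the separated molecules, in electronic energy at ωB97X-D/def2-TZVP//B3LYP-D3(BJ)/def2-SVP in the gas phase. The blind forecast of 11.0 kcal/mol for the barrier in electronic energy above the separated molecules at ωB97X-D/def2-TZVP//B3LYP-D3(BJ)/def2-SVP in the gas phase turned out 6.6 kcal/mol too high.

What does that saddle point cost, and what pays for it? Bending the partners into their saddle-point shapes is the cost side: the electronic distortion energy of partner A at B3LYP-D3(BJ)/def2-SVP in the gas phase, 5.5 kcal/mol, is smaller than that of partner B, 8.2 kcal/mol. On the other side stands an electronic interaction energy of -13.1 kcal/mol between the two distorted partners at the transition state at B3LYP-D3(BJ)/def2-SVP in the gas phase.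

Next, the geometry of the new ring in the making. The optimised structure has C4-C2 at 2.60 Å at the transition state. The forecast of 2.45 Å for C4-C2 turned out 0.15 Å too short, which counts as a hit. The other new bond stands as C7-C5 at 2.38 Å. The forecast of 2.15 Å for C7-C5 turned out 0.23 Å too short. In the imaginary mode, C4-C2 makes up 21% of the stretching of the two forming bonds in the imaginary mode, and C7-C5 makes up 79% of the stretching of the two forming bonds in the imaginary mode. Next comes the finished ring, with C4-C2 at 1.51 Å at the product end of the path and C7-C5 at 1.50 Å.

For the bonding, a convention: by bond order is meant the Wiberg bond order in the IAO basis, by charge the IAO charge, at B3LYP-D3(BJ)/def2-SVP. The forming bonds show C4-C2 with a bond order of 0.17 at the transition state and C7-C5 with a bond order of 0.23. Two bonds of the starting molecules appear as well, with C2-C5 with a bond order of 2.60 and C7-N3 with a bond order of 1.37. Along the path the bonds change in one stage. Bond by bond, C4-C2 has made 17% of its change in bond order at the transition state, and C7-C5 has made 22% of its change in bond order. On average the two forming bonds stand at 20% of their change in bond order. The blind forecast that the transition state would be early holds: this is an early transition state.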